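`CC(=O)OC[C@:4]1(C(F)(F)F)[CH2:9][C:3](=O)[O:1]1`

What happens when the acetoxymethyl group on C4 of this ring gives way to a 3-furyl group?

Let me sharpen that: how far does one group on C4 reach into the two bonds that must break? Start with what is drawn. The acetoxymethyl member is `CC(=O)OC[C@:4]1(C(F)(F)F)[CH2:9][C:3](=O)[O:1]1` and the 3-furyl member is `O=[C:3]1[CH2:9][C@@:4](c2ccoc2)(C(F)(F)F)[O:1]1`. Each is a four-membered ring carrying a trifluoromethyl group. In both, the ring runs O1, C3, C9, C4, and the trifluoromethyl group and the varied group stand on C4. The step for the acetoxymethyl member is `CC(=O)OC[C@:4]1(C(F)(F)F)[CH2:9][C:3](=O)[O:1]1>>CC(=O)OC[C:4](C(F)(F)F)=[O:1].O=[C:3]=[CH2:9]`. C9-C4 breaks and O1-C3 breaks, and the ring comes apart into ketene and a ketone. C9-C3 rises to a double bond, and C4-O1 rises to a double bond. The change, then, sits directly on an atom of a breaking bond. What does it do to the barrier? And what does it do at the transition state?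

One convention before any energy: barriers are counted from the reactant at its lowest located minimum; unless something else is named they are given in electronic energy, in the gas phase, at ωB97M-V/def2-TZVP//B3LYP-D3(BJ)/def2-SVP. In the calculation, going from the acetoxymethyl member to the 3-furyl member raises the barrier in electronic energy above the reactant at its lowest located minimum at ωB97M-V/def2-TZVP//B3LYP-D3(BJ)/def2-SVP in the gas phase by 3.7 kcal/mol, from 54.3 kcal/mol to 58.0 kcal/mol.

Now the transition state of each member, one bond at a time. The varied group is attached to C4. The next bond to ask about is C9-C4: how long is it at each saddle point? In the computed structures, C9-C4 at the transition state of the acetoxymethyl member, 1.84 Å, is shorter than that bond at the transition state of the 3-furyl member, 2.36 Å. O1 is also bonded to C4, and the other breaking bond starts at O1. How long is O1-C3? Here the optimised structures show that O1-C3 at the transition state of the acetoxymethyl member, 2.27 Å, is longer than that bond at the transition state of the 3-furyl member, 1.69 Å.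

Next, bond order: by bond order is meant the Wiberg bond order in the IAO basis, at B3LYP-D3(BJ)/def2-SVP. How far have the two breaking bonds come on that measure? The mean share of their change in bond order that the two breaking bonds have made at the transition state of the acetoxymethyl member, 63%, and that at the transition state of the 3-furyl member, 59%, are about the same. On the path, the transition state of the acetoxymethyl member is late, and the transition state of the 3-furyl member is central. For the two breaking bonds of the acetoxymethyl member, at the transition state of the acetoxymethyl member, C9-C4 is less advanced than O1-C3. How evenly do the two bonds change? The synchronicity at the transition state of the 3-furyl member, 0.83, is larger than that at the transition state of the acetoxymethyl member, 0.68.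

Where does the step end, with ketene and the ketone apart? The calculation finds that the reaction energy in electronic energy between the separate, relaxed molecules of the two sides at ωB97M-V/def2-TZVP//B3LYP-D3(BJ)/def2-SVP in the gas phase for the acetoxymethyl member, 36.0 kcal/mol, is higher than that for the 3-furyl member, 30.5 kcal/mol. A second pair of barriers stands beside these: the barrier in electronic energy above the reactant at its lowest located minimum at B3LYP-D3(BJ)/def2-SVP in the gas phase for the acetoxymethyl member, 54.5 kcal/mol, is higher than that for the 3-furyl member, 50.8 kcal/mol.

And the C9-C4 distance at the transition state, does it go along with the barrier in this pair?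

In this pair the lower barrier in electronic energy above the reactant at its lowest located minimum at ωB97M-V/def2-TZVP//B3LYP-D3(BJ)/def2-SVP in the gas phase goes with the shorter C9-C4 distance at the transition state.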